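`C[C@:3]1(c2ccc(Cl)cc2)[CH2:9][CH:8]=[N:5]1>>C/[C:3](c1ccc(Cl)cc1)=[N:5]\[CH:8]=[CH2:9]`

`CC(=O)O[C@:3]1(C)[CH2:9][CH:8]=[N:5]1>>CC(=O)O/[C:3](C)=[N:5]/[CH:8]=[CH2:9]`

Each of the two reactions drawn here, read from left to right, is a four-electron ring opening of a 1-azetine.

Single change between the two structures: the group on C3. In the 4-chlorophenyl member, C3 carries a benzene ring with chlorine para to the point of attachment; in the acetoxy member, it carries an acetate joined through its single-bonded oxygen. Each reactant is a four-membered ring of three carbons and one nitrogen. Going round the ring: C3 is a quaternary carbon that also holds a methyl group, C9 is a methylene, C8 has one hydrogen and is double-bonded to N5, and N5 is single-bonded to C3. The bond changes are the same in both members, worth writing down once. C3-C9 breaks, and no new bond forms as drawn. C9-C8 rises to a double bond, N5-C3 rises to a double bond, and C8-N5 drops to a single bond. The changed group sits directly on C3, an atom that loses its bond to C9 and ends up double-bonded to N5. Each product is an open chain: terminal methylene C9 double-bonded to C8, C8 single-bonded to N5, N5 double-bonded to C3, and C3 holding the methyl group and the changed group. That makes it an imine with a vinyl group on its nitrogen.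

The level B3LYP-D3(BJ)/def2-SVP and the gas phase apply to every barrier here; one set of geometries, from B3LYP-D3(BJ)/def2-SVP, serves both kinds of energy, and the harmonic frequencies come from there too; at 1.0 kcal/mol or less a gap counts as too close to call; the two barriers have the same kind of zero: the reactant at its lowest located minimum; 298.15 K and 1 atm, ideal gas, are the conditions of the free energies.

The 4-chlorophenyl member's barrier stands at 30.3 kcal/mol and the acetoxy member's at 28.8 kcal/mol in electronic energy; the acetoxy member's is the lower by 1.5 kcal/mol.

The barriers in free energy are 29.1 kcal/mol for the 4-chlorophenyl member and 27.4 kcal/mol for the acetoxy member: the acetoxy member has the lower barrier, by 1.7 kcal/mol.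

The change from electronic energy to free energy moves the 4-chlorophenyl member's barrier by -1.2 kcal/mol and the acetoxy member's by -1.4 kcal/mol; taken as the acetoxy member's barrier less the 4-chlorophenyl member's, the gap is -1.5 kcal/mol in electronic energy and -1.7 kcal/mol in free energy, a move of 0.2 kcal/mol.

Taking the counted pairs of the class together, 399 pairs of 336 reactions, the median size of a barrier's move is 1.6 kcal/mol, that of a gap's move 0.3 kcal/mol; 0.7 kcal/mol or less is the move of eight gaps in ten; the order that is called in electronic energy, in 266 pairs, stands in free energy in 251, is turned round in none and is too close to call in 15; the count takes in this pair too.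

With a further pair of the class in view, the gap in electronic energy stands for the gap in free energy, give or take 0.7 kcal/mol in eight cases of ten; the barriers themselves move at least twice as far: 1.6 kcal/mol in the median against 0.3 kcal/mol; these numbers leave aside how near the harmonic treatment comes to the truth.

The gap of this pair moves by 0.2 kcal/mol, which lies within the 0.7 kcal/mol that covers eight cases of ten; and the order stands: the lower barrier is the acetoxy member's in electronic energy and in free energy.

How often such an estimate holds was counted on some computed cases of the class; for further cases it may hold less often.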